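How much does the barrier of this step depend on the level of theory?

Start with the ring of atoms in which the bonds change, and read it off the reaction as drawn: `CN(C)C(=O)[CH:9]=[N+:7]=[N-:3].c1coc([C:6]#[CH:5])c1>>CN(C)C(=O)[C@H:9]1[N:7]=[N:3][C:6](c2ccco2)=[CH:5]1`. As drawn, from left to right, this step is a 1,3-dipolar cycloaddition of a diazo compound to an alkyne. In the diazo molecule, C9 carries the dimethylamide group and one hydrogen, and N7 joins it to the end nitrogen N3. In the alkyne, C6 carries the furan ring and C5 carries the terminal hydrogen. Two bonds form, C9-C5 and N3-C6. C9-N7 drops to a single bond, and C5-C6, triple as drawn, becomes a double bond. At the saddle point the reacting atoms C9, N7, N3, C6 and C5 form a ring of five atoms, and the carbonyl group on C9 is s-trans.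

The saddle point and the minima on both sides were optimised at B3LYP-D3(BJ)/def2-SVP, and the other two levels are single points on those structures. That leaves three questions for you to keep in mind. What does each of those levels do to the barrier? How high is the barrier at each level? And what is the reaction energy at each?

The setting, unless another is named: electronic energy, B3LYP-D3(BJ)/def2-SVP, the gas phase, with a barrier measured from the separated molecules. Take the shifts in turn, starting with the level that keeps the small basis set. In the calculation, going from B3LYP-D3(BJ)/def2-SVP to M06-2X/6-31G(d)//B3LYP-D3(BJ)/def2-SVP, in electronic energy in the gas phase, raises the barrier, counted from the separated molecules, by 1.8 kcal/mol. For the remaining level, going from B3LYP-D3(BJ)/def2-SVP to M06-2X/def2-TZVP//B3LYP-D3(BJ)/def2-SVP, in electronic energy in the gas phase, raises the barrier, counted from the separated molecules, by 6.3 kcal/mol.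

Now for the barriers themselves, in the same order: keeping the structures of the saddle point and of the minima on both sides as B3LYP-D3(BJ)/def2-SVP gave them, the barrier in electronic energy above the separated molecules in the gas phase is 14.4 kcal/mol at B3LYP-D3(BJ)/def2-SVP, 16.2 kcal/mol at M06-2X/6-31G(d) and 20.7 kcal/mol at M06-2X/def2-TZVP.

Last, look at the two ends of the step, with the product ring closed. The calculation gives a -51.8 kcal/mol reaction energy at B3LYP-D3(BJ)/def2-SVP in the gas phase, in electronic energy, between the separate, relaxed molecules of the two sides. The next level in line gives a -56.3 kcal/mol reaction energy at M06-2X/6-31G(d)//B3LYP-D3(BJ)/def2-SVP in the gas phase, in electronic energy, between the separate, relaxed molecules of the two sides. The remaining level gives a -47.9 kcal/mol reaction energy at M06-2X/def2-TZVP//B3LYP-D3(BJ)/def2-SVP in the gas phase, in electronic energy, between the separate, relaxed molecules of the two sides.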